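`C[C@@:1]1(c2ccccn2)[CH:8]=[CH:5][CH2:7][S:6]1(=O)=O`

Let us take the drawing slowly and put the atoms in their places. The ring has five members, four carbons and one sulfur. Going round it we meet C1, C8, C5, C7 and S6, and the bond from S6 back to C1 closes it. C1 is a quaternary carbon: it bears a methyl group and a pyridine ring, joined through the ring carbon next to the pyridine nitrogen, and its two other bonds run to S6 and C8. C8 and C5 are joined by the ring's double bond. C7 is a methylene carbon between C5 and S6. S6 carries two oxygens, each drawn with a double bond, and it is bonded to both C1 and C7. The two carbons on sulfur differ: C1 holds the methyl group and the pyridine ring, and C7 holds neither.

Here is the step as drawn: `C[C@@:1]1(c2ccccn2)[CH:8]=[CH:5][CH2:7][S:6]1(=O)=O>>C/[C:1](c1ccccn1)=[CH:8]/[CH:5]=[CH2:7].O=[S:6]=O`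

The step drawn here, read from left to right, is a cheletropic loss of sulfur dioxide from a 3-sulfolene to a diene.

Let us set the two sides against each other. On the right, S6 has left the carbon chain and keeps both of its oxygens. C1-S6 breaks and C7-S6 breaks. C1-C8 rises to a double bond, C5-C7 rises to a double bond, and C8-C5 drops to a single bond. The four carbons C1, C8, C5 and C7 stay linked in one chain, with the methyl group and the pyridine ring still on C1.

That leaves several things open, and we write them on the board. How high is the barrier for this step? Where on the path does the transition state lie? At which point of the path is each of the two bonds to sulfur half changed? Does the path have a single stage or more? And how do the two ends of the path stand in energy against each other?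

We need our terms before we walk along the path. Energies are given in electronic energy at B3LYP-D3(BJ)/def2-SVP in the gas phase, unless something else is named, and a barrier is counted from the minimum at the reactant end of the path. The charges are IAO charges and the bond orders are of Wiberg's kind, in the IAO basis.

We look at the two bonds to sulfur. 1% into the stretch of the path in which the bonds change, the electronic energy at B3LYP-D3(BJ)/def2-SVP in the gas phase stands at 3.7 kcal/mol above the minimum at the reactant end of the path; C1-S6 is 1.99 Å long (bond order 0.60), C7-S6 is 1.85 Å long (0.73).

Now we move on to the top of the path. Where does the saddle point stand? The transition state lies at 48% of the stretch of the path in which the bonds change, and judged by how far the bond changes have come, the transition state is central.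

How high is it? The step has a barrier in electronic energy above the minimum at the reactant end of the path at B3LYP-D3(BJ)/def2-SVP in the gas phase that comes to 18.4 kcal/mol. Right beside it stands a barrier in electronic energy above the minimum at the reactant end of the path at ωB97M-V/def2-TZVP//B3LYP-D3(BJ)/def2-SVP in the gas phase that comes to 32.4 kcal/mol.

Now each bond to sulfur on its own. C1-S6 is half changed at 38% of the stretch of the path in which the bonds change, and C7-S6 is half changed at 48% of that stretch.

How many stages are there? The path has a single stage.

We go on past the saddle point and look again at the same two bonds to sulfur. 98% into the stretch of the path in which the bonds change, the electronic energy at B3LYP-D3(BJ)/def2-SVP in the gas phase stands at 6.7 kcal/mol above the minimum at the reactant end of the path; C1-S6 is 2.91 Å long (bond order 0.03), C7-S6 is 2.92 Å long (0.05). The point at 98% of that stretch is not the path's end: its energy stands 11.5 kcal/mol above the minimum at the product end of the path. The step has a reaction energy in electronic energy between the minima at the two ends of the path at B3LYP-D3(BJ)/def2-SVP in the gas phase that comes to -4.8 kcal/mol. This step's reaction energy is better taken from ωB97M-V/def2-TZVP, which on the same geometries gives +7.3 kcal/mol. In electronic energy the step is therefore uphill, not downhill.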